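The bonds to make and break can be read off the reaction as drawn, `[H]/N=C/[C:7](=C)/[CH:5]=[N:3]/O>>[H]/N=C/[C:7](=C)/[N+:3](O)=[C-:5]/[H]`: C7-N3 forms and C7-C5 breaks.

What do the drawn structures say about the atoms around these two bonds? In the reactant, C7 has three neighbours: a methylene end, the carbon of the arm that ends in a nitrogen with its hydrogen, and C5. C5 carries one hydrogen and a double bond to N3, and N3 carries the oxygen with its hydrogen. The reactant has no formal charges. In the product, N3 has taken the place of C5 on C7. The methylene end and the other arm stay where they were. N3 now has three neighbours, namely C7, C5 and the oxygen, and it bears a formal positive charge. C5 keeps its hydrogen and its double bond to N3, and it bears a formal negative charge.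

Where do the energies come from? The saddle point and the minima on both sides were optimised at B3LYP-D3(BJ)/def2-SVP, in the gas phase. Every other level here is a single point on those geometries. For what comes next, energies are given in electronic energy at B3LYP-D3(BJ)/def2-SVP in the gas phase, unless something else is named, and a barrier is counted from the minimum at the reactant end of the path.

How high is the barrier for this exchange of partners on C7? The calculation finds a barrier in electronic energy above the minimum at the reactant end of the path at B3LYP-D3(BJ)/def2-SVP in the gas phase that comes to 92.0 kcal/mol.

What number belongs to the level with the same basis set and the dispersion term left off? The single point there yields a barrier in electronic energy above the minimum at the reactant end of the path at B3LYP/def2-SVP//B3LYP-D3(BJ)/def2-SVP in the gas phase that comes to 92.3 kcal/mol.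

And what of the two remaining levels, which have a basis set of their own in common? One of them brings a barrier in electronic energy above the minimum at the reactant end of the path at M06-2X/def2-TZVP//B3LYP-D3(BJ)/def2-SVP in the gas phase that comes to 90.7 kcal/mol. The other brings a barrier in electronic energy above the minimum at the reactant end of the path at ωB97M-V/def2-TZVP//B3LYP-D3(BJ)/def2-SVP in the gas phase that comes to 90.7 kcal/mol.

What separates the two ends of the path, the neutral reactant and the product with its two formal charges? Taking the levels in the same order, the opening entry is a reaction energy in electronic energy between the minima at the two ends of the path at B3LYP-D3(BJ)/def2-SVP in the gas phase that comes to 53.2 kcal/mol. Next comes a reaction energy in electronic energy between the minima at the two ends of the path at B3LYP/def2-SVP//B3LYP-D3(BJ)/def2-SVP in the gas phase that comes to 53.8 kcal/mol. The third entry is a reaction energy in electronic energy between the minima at the two ends of the path at M06-2X/def2-TZVP//B3LYP-D3(BJ)/def2-SVP in the gas phase that comes to 52.1 kcal/mol. Closing the row is a reaction energy in electronic energy between the minima at the two ends of the path at ωB97M-V/def2-TZVP//B3LYP-D3(BJ)/def2-SVP in the gas phase that comes to 51.1 kcal/mol.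

How large is each shift in the barrier, level by level? Start with the dispersion term. At B3LYP-D3(BJ)/def2-SVP, in electronic energy, the D3(BJ) dispersion term moves the barrier, counted from the minimum at the reactant end of the path, by 0.4 kcal/mol, which counts as about the same. Now the third level in the row. Set against B3LYP-D3(BJ)/def2-SVP, M06-2X/def2-TZVP//B3LYP-D3(BJ)/def2-SVP lowers the barrier, counted from the minimum at the reactant end of the path, by 1.2 kcal/mol, both in electronic energy in the gas phase. The fourth level remains. Set against B3LYP-D3(BJ)/def2-SVP, ωB97M-V/def2-TZVP//B3LYP-D3(BJ)/def2-SVP lowers the barrier, counted from the minimum at the reactant end of the path, by 1.3 kcal/mol, both in electronic energy in the gas phase.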